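What sits on the reacting atoms, as drawn? In `C[S:7]C(F)(F)F.Fc1cc(F)cc([C:1](=[O:6])[O:3][OH:8])c1>>C[S@:7](C(F)(F)F)=[O:8].Fc1cc(F)cc([C:1]([OH:6])=[O:3])c1` the sulfur S7 bears a methyl group and a trifluoromethyl group, while the peroxide oxygen O8 bears H8 and is joined to O3, and O3 is joined to the carbonyl carbon C1 on a benzene ring with two fluorine atoms.

As drawn, from left to right, this step is an oxidation of a sulfide or thiophene at sulfur by a peracid.

Which bonds have to change? S7-O8 forms, O8-O3 breaks, O8-H8 breaks and H8-O6 forms. In the same drawing C1-O6 drops to a single bond and O3-C1 rises to a double bond.

What should these groups do to the climb? The forecaster reasoned that the trifluoromethyl group would pull density out of the sulfur lone pairs and leave a poor nucleophile. It reasoned that the ring fluorines would make the peracid a better electrophile and repay part of that penalty. The forecaster expected a barrier clearly above that of a simple dialkyl sulfide oxidation. The forecaster expected an exothermic conversion because a peroxide bond would be traded for a sulfur-oxygen double bond and an ordinary carboxylic acid. It reasoned that an electron-poor sulfur would make this drive somewhat smaller than for an electron-rich sulfide.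

How high is the climb, then, and counted from where? That has to be fixed before any number means anything. Barriers are counted from the separated molecules; unless something else is named they are given in electronic energy, in the gas phase, at ωB97M-V/def2-TZVP//B3LYP-D3(BJ)/def2-SVP. On that footing the calculation gives a barrier of 20.4 kcal/mol in electronic energy above the separated molecules at ωB97M-V/def2-TZVP//B3LYP-D3(BJ)/def2-SVP in the gas phase. The blind forecast of 22.0 kcal/mol for the barrier in electronic energy above the separated molecules at ωB97M-V/def2-TZVP//B3LYP-D3(BJ)/def2-SVP in the gas phase lies 1.6 kcal/mol over the calculated value and counts as a hit.

Is one count of the climb enough? The two partners can also sit together as a complex, and that zero yields a barrier of 24.6 kcal/mol in electronic energy above the complex of the two partners at ωB97M-V/def2-TZVP//B3LYP-D3(BJ)/def2-SVP in the gas phase. How far apart do the two zeros lie on the level of the geometries? Counted from the complex of the two partners the barrier in electronic energy at B3LYP-D3(BJ)/def2-SVP in the gas phase is 7.3 kcal/mol higher than counted from the separated molecules. The depth of the complex is no sharp number here: in a double-zeta basis close partners borrow each other's basis functions, and that lowers both the complex and the transition state by a few kcal/mol against the separated molecules.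

What happens if the geometries stay and the method changes? On the geometries optimised at B3LYP-D3(BJ)/def2-SVP, the saddle point's and those of the minima on both sides, the barrier in electronic energy above the separated molecules in the gas phase comes to 10.6 kcal/mol at B3LYP-D3(BJ)/def2-SVP, 23.6 kcal/mol at M06-2X/6-31G(d), 19.0 kcal/mol at ωB97X-D/6-311+G(d,p), 20.9 kcal/mol at ωB97X-D/def2-SVP and 20.4 kcal/mol at ωB97M-V/def2-TZVP. Against the geometry's own level, in electronic energy in the gas phase, the change from B3LYP-D3(BJ)/def2-SVP to M06-2X/6-31G(d)//B3LYP-D3(BJ)/def2-SVP raises the barrier, counted from the separated molecules, by 12.9 kcal/mol. The next comparison runs the same way: in electronic energy in the gas phase, the change from B3LYP-D3(BJ)/def2-SVP to ωB97X-D/6-311+G(d,p)//B3LYP-D3(BJ)/def2-SVP raises the barrier, counted from the separated molecules, by 8.4 kcal/mol. A third comparison completes the set: in electronic energy in the gas phase, the change from B3LYP-D3(BJ)/def2-SVP to ωB97X-D/def2-SVP//B3LYP-D3(BJ)/def2-SVP raises the barrier, counted from the separated molecules, by 10.2 kcal/mol.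

What of a surrounding medium? Going from the gas phase to a conductor-like polarizable continuum model of acetonitrile at B3LYP-D3(BJ)/def2-SVP, in electronic energy, lowers the barrier, counted from the separated molecules, by 3.5 kcal/mol. The second model of that solvent gives a separate reading: going from the gas phase to the SMD (solvation model based on density) continuum model of acetonitrile at B3LYP-D3(BJ)/def2-SVP, in electronic energy, lowers the barrier, counted from the separated molecules, by 1.4 kcal/mol. The other solvent comes next: going from the gas phase to a conductor-like polarizable continuum model of toluene at B3LYP-D3(BJ)/def2-SVP, in electronic energy, lowers the barrier, counted from the separated molecules, by 1.7 kcal/mol. Its second model closes the series: going from the gas phase to the SMD (solvation model based on density) continuum model of toluene at B3LYP-D3(BJ)/def2-SVP, in electronic energy, moves the barrier, counted from the separated molecules, by 0.3 kcal/mol, which counts as about the same.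

Where does the step lead? The path has a -36.7 kcal/mol reaction energy in electronic energy between the minima at the two ends of the path at B3LYP-D3(BJ)/def2-SVP in the gas phase. The same path shows a -45.5 kcal/mol reaction energy in electronic energy between the minima at the two ends of the path at ωB97M-V/def2-TZVP//B3LYP-D3(BJ)/def2-SVP in the gas phase. The separate molecules show a -38.8 kcal/mol reaction energy in electronic energy between the separate, relaxed molecules of the two sides at ωB97M-V/def2-TZVP//B3LYP-D3(BJ)/def2-SVP in the gas phase. The blind forecast of -48.0 kcal/mol for the reaction energy in electronic energy between the separate, relaxed molecules of the two sides at ωB97M-V/def2-TZVP//B3LYP-D3(BJ)/def2-SVP in the gas phase lies 9.2 kcal/mol under the calculated value.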